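I start with the ring of atoms in which the bonds change. The step as drawn is `CS/[CH:7]=[CH:8]/[CH:3]=[CH2:2].c1coc(C[CH:9]=[O:6])c1>>CS[C@H:7]1[CH:8]=[CH:3][CH2:2][C@H:9](Cc2ccco2)[O:6]1`. I walk round that ring: C2, C3, C8, C7, O6, C9. That makes six atoms, and the drawn product carries the same six as its ring. The step drawn here, read from left to right, is a hetero-Diels-Alder reaction of a diene with a heterodienophile. C7 bears the sulfur. C9 bears the methylene group attached to the furan ring. Now I commit to the bond changes, one at a time. C2-C9 forms. C7-O6 forms. C9-O6 drops to a single bond. C2-C3 drops to a single bond. C8-C7 drops to a single bond. C3-C8 rises to a double bond. The transition state is exo, with the reacting atoms in a ring of six.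

What is open? How high is the saddle point? And what do I mean by "the barrier", when one saddle point can carry several numbers? I need a convention before I touch any energy. Unless the sentence names something else, read every energy as electronic energy at ωB97M-V/def2-TZVP on geometries from B3LYP-D3(BJ)/def2-SVP in the gas phase and every barrier as measured from the separated molecules.

I take the bare electronic energy as my base, and the calculation gives a barrier of 18.4 kcal/mol at ωB97M-V/def2-TZVP//B3LYP-D3(BJ)/def2-SVP in the gas phase, in electronic energy, above the separated molecules. Next I bring in the zero-point energy, which gives a barrier of 21.1 kcal/mol at ωB97M-V/def2-TZVP//B3LYP-D3(BJ)/def2-SVP in the gas phase, in electronic energy with zero-point energy, above the separated molecules. Enthalpy is the next kind, and here I have a barrier of 19.9 kcal/mol at ωB97M-V/def2-TZVP//B3LYP-D3(BJ)/def2-SVP in the gas phase, in enthalpy, above the separated molecules. Then comes free energy, with a barrier of 36.1 kcal/mol at ωB97M-V/def2-TZVP//B3LYP-D3(BJ)/def2-SVP in the gas phase, in free energy (harmonic, 1 atm), above the separated molecules. What about the low modes? Treating them after Grimme, I arrive at a barrier of 36.2 kcal/mol at ωB97M-V/def2-TZVP//B3LYP-D3(BJ)/def2-SVP in the gas phase, in free energy (low modes after Grimme, 1 atm), above the separated molecules.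

One choice remains, the standard state. For a dissolved species, the standard state of a free energy is the reference concentration at which each species is counted, and it takes the place of the reference pressure of a gas. On that footing the harmonic treatment gives a barrier of 34.2 kcal/mol at ωB97M-V/def2-TZVP//B3LYP-D3(BJ)/def2-SVP in the gas phase, in free energy (harmonic, 1 M), above the separated molecules. The low modes after Grimme, on the same footing, give a barrier of 34.3 kcal/mol at ωB97M-V/def2-TZVP//B3LYP-D3(BJ)/def2-SVP in the gas phase, in free energy (low modes after Grimme, 1 M), above the separated molecules.

Where does the step lead? I now look at the closed ring. The path has a reaction energy of -15.5 kcal/mol at B3LYP-D3(BJ)/def2-SVP in the gas phase, in electronic energy, between the minima at the two ends of the path. It also has a reaction energy of -20.2 kcal/mol at ωB97M-V/def2-TZVP//B3LYP-D3(BJ)/def2-SVP in the gas phase, in electronic energy, between the minima at the two ends of the path.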